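Read the groups off the drawing of `[H]/[N:3]=[C:9]([CH:7]=C)/[C:6](N)=[N:5]/N>>C=[CH:7][N:5](N)[C:6](N)=[C:9]=[NH:3]`: a vinyl group sits on C9 through C7, an amino group on C6, a second amino group on N5, and one hydrogen on N3. What changes in this step is this: a carbon-nitrogen bond forms, a carbon-carbon bond breaks, a carbon-carbon single bond becomes a double bond and a carbon-nitrogen double bond becomes a single bond; the class of this step holds steps that start from one molecule, taken from a public data set and computed anew, that share one pattern of such changes with it. The sorting looks at the changing bonds and at which of them share an atom, at nothing beyond in the molecule; the members hold up to 10 non-hydrogen atoms.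

The reactant is an open chain with N3, C9, C6 and N5 in a row: a carbon-nitrogen double bond at each end, and the single bond C6-C9 between them. C9 carries three neighbours, N3, C6 and C7. C7 is the inner carbon of the vinyl group, with a methylene end beyond it. N5 has two neighbours, C6 and the nitrogen of its amino group. C9-C7 breaks and C7-N5 forms in the same step, and the vinyl group ends up on N5. C6-N5 drops to a single bond, and C6-C9 rises to a double bond. At the saddle point, C7, N5, C6 and C9 form a ring of four atoms, and N3 lies outside it. In the product, N5 bears three single bonds: to the vinyl group, to its amino group and to C6. C9 bears no group at all, only double bonds to C6 and to N3.

Measured from the minimum at the reactant end of the path, the two barriers share one level, B3LYP-D3(BJ)/def2-SVP in the gas phase, which also gave geometries and harmonic frequencies; in this class one molecule passes through the saddle point. To the electronic barrier is added the change in zero-point energy, the energy that a molecule's vibrations keep even at absolute zero. This step's barrier: 70.3 kcal/mol in electronic energy, 67.3 kcal/mol with zero-point energy; the correction is -3.0 kcal/mol. 281 of this class's steps give a median correction of -2.1 kcal/mol; their middle four fifths span -3.2 kcal/mol to -1.4 kcal/mol; the step told here lies inside that range. The rule to carry over: electronic barrier less 2.1 kcal/mol gives the barrier with zero-point energy, within 1.1 kcal/mol for at least four in five counted steps. What the median correction gives here, 68.2 kcal/mol, misses the computed 67.3 kcal/mol by 0.9 kcal/mol: inside the margin.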